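`CC[C:1]#[C:2][CH2:5][O:6][S:8]Cc1ccccc1`

One bond has to be made, C1-S8, and one has to be broken, C5-O6, in the reaction `CC[C:1]#[C:2][CH2:5][O:6][S:8]Cc1ccccc1>>CC[C:1](=[C:2]=[CH2:5])[S@:8](Cc1ccccc1)=[O:6]`. The step drawn here, read from left to right, is a [2,3]-sigmatropic rearrangement of a propargylic sulfenate to an allenyl sulfoxide. The reactant is an open chain with an internal triple bond between C1 and C2. C1 bears an ethyl group, and C2 is bonded to C5, a methylene carbon. C5 carries O6, and O6 is bonded to S8, a divalent sulfur whose other substituent is a benzyl group. The product is an allene with a sulfoxide group on one end of its three-carbon chain. C1 bears the ethyl group and S8, and C1-C2 is drawn there as a double bond, where the reactant has a triple bond. C2-C5 rises to a double bond, and C5 is a terminal methylene carbon with two hydrogens. S8 has three partners in the product: C1, O6 and the benzylic carbon. O6-S8 rises to a double bond, and O6 has S8 as its one partner. The product is drawn with a defined configuration at S8, a stereocentre that the reactant lacks. A reaction energy is the difference between the reactant and the product, each at its lowest located minimum; the geometries come from B3LYP-D3(BJ)/def2-SVP and stay the same at both levels; all energies are electronic energies in the gas phase. For this step the calculation gives a reaction energy of 3.5 kcal/mol at B3LYP-D3(BJ)/def2-SVP and of -7.6 kcal/mol at B3LYP-D3(BJ)/def2-TZVP: a shift of -11.1 kcal/mol; the reaction energy's sign turns between the two levels. Within the class, over 89 counted steps, the same change of level shifts the reaction energy by -11.8 kcal/mol in the median, by -12.8 kcal/mol to -11.3 kcal/mol in eight of ten; this step, one of those counted, lies over that span. For a further step in this class, the reaction energy at B3LYP-D3(BJ)/def2-TZVP is estimated as the one at B3LYP-D3(BJ)/def2-SVP less 11.8 kcal/mol; the margin is 1.0 kcal/mol (how far the span above reaches from its median); such a margin covers the move from one level to the other and says nothing of the error left at the second. For this step the rule yields 3.5 kcal/mol less 11.8 kcal/mol, that is -8.3 kcal/mol; the value computed at B3LYP-D3(BJ)/def2-TZVP is -7.6 kcal/mol; 0.7 kcal/mol apart, inside the margin; since the margin is the span's longer side, a step beyond the end nearer the median can still lie inside it.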